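Which bonds have to be made and broken in `CO[C:7]1=[CH:5][C@@H:11]2[C:10](=O)[O:8][C@H:9]1[C:1](SC)=[C:2]2C>>CO[c:7]1[cH:5][cH:11][c:2](C)[c:1](SC)[cH:9]1.O=[C:10]=[O:8]`? Two bonds break, C11-C10 and C9-O8, and no new bond joins atoms that were apart in the reactant. What is the molecule on the left? It is a bicycle with two bridgehead carbons, C9 and C11, each carrying one hydrogen. Three bridges of two atoms run between them: C5 and C7, joined by a double bond; C1 and C2, joined by a second double bond; and O8 and C10, a lactone bridge in which C10 is the carbonyl carbon. O8 sits on C9, and C10 sits on C11. And on the right? You find two molecules, a substituted benzene ring and carbon dioxide. The step drawn here, read from left to right, is a retro-Diels-Alder loss of carbon dioxide from the bicyclic adduct of a 2-pyrone and an alkyne.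

Now walk through the change atom by atom. Cut C11-C10 and C9-O8, and the lactone bridge leaves as one unit. C10 keeps O8 and its carbonyl oxygen, and O8-C10 rises to a double bond, so carbon dioxide is complete. What stays behind? Six carbons remain, C11, C5, C7, C9, C1 and C2, and you can trace them as a six-membered ring in the reactant already. That ring carries two double bonds as drawn, and in the product it is the benzene ring. C9 and C11 are drawn as stereocentres on the left; on the right each is a ring carbon with one hydrogen, and both stereocentres are gone.

What does this step carry at and beside the reacting atoms? Take C9, which loses an oxygen. Its two ring neighbours are C7, bearing a methoxy group, and C1, bearing a methylthio group. Now take C11, which loses a carbon. Its two ring neighbours are C5, bearing a hydrogen, and C2, bearing a methyl group. All three groups stay on their carbons in the product, where the methylthio and methyl groups stand on adjacent ring atoms. You can see, then, that the two breaking bonds have different surroundings as drawn. How far along its path has the saddle point of this step come?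

At B3LYP-D3(BJ)/def2-SVP in the gas phase: electronic energies, counted from the minimum at the reactant end of the path; a bond's progress is the share made of its change in Wiberg bond order between the path's two ends. 17.5 kcal/mol is the barrier, -50.0 kcal/mol the reaction energy. The saddle point in numbers: C11-C10 1.73 Å (bond order 0.67) and C9-O8 1.96 Å (bond order 0.43). At the saddle point the two breaking bonds have come 40% of their way on the mean; its class, 372 steps computed alike, has a median of 39%, with eight of ten from 36% to 41%: this step lies at the upper edge of that span, within a point of its end. Halved at the median of their reaction energies, -53.4 kcal/mol, these steps show a median of 39% at the saddle points of the more downhill half and of 39% in the other half: within a point of each other: in this class the two halves do not part; this step is of the less downhill half. Three classes, computed alike and ordered by their median reaction energies, each with that median and, behind it, the median of how far the bonds have come at its saddle points: this step's own class, 372 steps: -53.4 kcal/mol, 39%; 37 steps of the kind a [2+2] cycloaddition of two ketenes to a cyclobutane-1,3-dione: -27.5 kcal/mol, 39%; 421 steps of the kind an azide-tetrazole ring closure: +1.0 kcal/mol, 36%. Over the steps of this step's class the bond in C11-C10's place is the further along at the saddle point in 0 of every 100, the one in C9-O8's place in 83; in 17 the two are level or no call can be made; in this step C9-O8 is the further along. On a next step of this step's class allow for 3 points to either side of the class's median: eight of ten or more of its steps lie within that. At the more reliable ωB97M-V/def2-TZVP the median reaction energy for the azide-tetrazole ring closure would be about -5 kcal/mol in place of +1.0 kcal/mol, so over half of the steps counted for it are downhill, not uphill.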